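What do the drawn structures say before any energy is asked for? In `FC(F)[CH2:5]/[CH:6]=[CH:8]\[CH:3]=[CH2:9]` the carbon C5 carries the difluoromethyl group and the hydrogen H5, and it is joined to C6. From C6 a chain of alternating bonds runs through C8 and C3 to the methylene end C9. In `FC(F)/[CH:5]=[CH:6]\[CH:8]=[CH:3]/[CH3:9]` the former H5 sits on C9, which has become a methyl group, and the difluoromethyl group now stands on a carbon of the diene.

Which bonds have to change for that? H5-C5 breaks and H5-C9 forms. C5-C6 rises to a double bond and C8-C3 rises to a double bond. C6-C8 drops to a single bond and C3-C9 drops to a single bond. The fluorine atoms keep their places throughout.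

Where do the geometries come from? The saddle point and the minima on both sides were optimised at B3LYP-D3(BJ)/def2-SVP in the gas phase; each further level is a single point on those structures. A convention is needed before any energy is quoted: unless something else is named, an energy here is an electronic energy at B3LYP-D3(BJ)/def2-SVP in the gas phase, and a barrier is counted from the reactant at its lowest located minimum.

How does the barrier of this hydrogen shift differ once another level is applied to the same structures? Take the levels one by one. To begin, in electronic energy in the gas phase, the change from B3LYP-D3(BJ)/def2-SVP to M06-2X/6-31G(d)//B3LYP-D3(BJ)/def2-SVP raises the barrier, counted from the reactant at its lowest located minimum, by 2.4 kcal/mol. What does the next basis set with that same name in front do? Here in electronic energy in the gas phase, the change from B3LYP-D3(BJ)/def2-SVP to M06-2X/def2-TZVP//B3LYP-D3(BJ)/def2-SVP raises the barrier, counted from the reactant at its lowest located minimum, by 3.2 kcal/mol. And the remaining level? For it, in electronic energy in the gas phase, the change from B3LYP-D3(BJ)/def2-SVP to ωB97X-D/6-311+G(d,p)//B3LYP-D3(BJ)/def2-SVP raises the barrier, counted from the reactant at its lowest located minimum, by 2.9 kcal/mol.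

How high, then, does the saddle point stand at each level? In the same order of levels, on the geometries optimised at B3LYP-D3(BJ)/def2-SVP, the saddle point's and those of the minima on both sides, the barrier in electronic energy above the reactant at its lowest located minimum in the gas phase comes to 37.3 kcal/mol at B3LYP-D3(BJ)/def2-SVP, 39.7 kcal/mol at M06-2X/6-31G(d), 40.5 kcal/mol at M06-2X/def2-TZVP and 40.2 kcal/mol at ωB97X-D/6-311+G(d,p).

What separates the two sides of the step? The calculation gives a 1.0 kcal/mol reaction energy in electronic energy between the separate, relaxed molecules of the two sides at B3LYP-D3(BJ)/def2-SVP in the gas phase. The first single point yields a 1.7 kcal/mol reaction energy in electronic energy between the separate, relaxed molecules of the two sides at M06-2X/6-31G(d)//B3LYP-D3(BJ)/def2-SVP in the gas phase. Next comes a 1.5 kcal/mol reaction energy in electronic energy between the separate, relaxed molecules of the two sides at M06-2X/def2-TZVP//B3LYP-D3(BJ)/def2-SVP in the gas phase. The series closes with a 1.0 kcal/mol reaction energy in electronic energy between the separate, relaxed molecules of the two sides at ωB97X-D/6-311+G(d,p)//B3LYP-D3(BJ)/def2-SVP in the gas phase.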